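`C[C:7](=[CH2:8])[C:3](C)(O)[CH:1]=O`

Let us draw the ring first. The reacting atoms are C1, C3, C7 and C8, and at the transition state they form a ring of four atoms. Here is the starting molecule, `C[C:7](=[CH2:8])[C:3](C)(O)[CH:1]=O`. C3 is the carbon that carries a methyl group, the hydroxyl group and the aldehyde carbon C1. Next to C3 sits C7, which bears its own methyl group and is doubly bonded to the terminal methylene carbon C8. On the other side of the board we write the product, `C/[C:7]([CH2:8][CH:1]=O)=[C:3](/C)O`.

Now we compare the two drawings bond by bond. C3-C1 breaks. C8-C1 forms. C8-C7 drops to a single bond. C3-C7 rises to a double bond. The aldehyde group therefore leaves one end of the three-carbon chain C3, C7, C8 and arrives at the other end, and the double bond moves across the chain the opposite way. The hydroxyl group stays on C3 throughout, so the product has it on a doubly bonded carbon.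

What do we want to know? How high is the barrier for such a shift? Where along the path does the transition state lie? How do the two bonds to C1 stand near the reactant end of the path, and how near the product end?

Before any number goes on the board we fix our conventions: the charges are IAO charges and the bond orders are of Wiberg's kind, in the IAO basis. For the energies, barriers are counted from the minimum at the reactant end of the path; unless something else is named they are given in electronic energy, in the gas phase, at B3LYP-D3(BJ)/def2-SVP.

We start at the reactant end and look at C1, still attached to C3, with C8 across the ring. In the calculation, 2% into the stretch of the path in which the bonds change, the electronic energy at B3LYP-D3(BJ)/def2-SVP in the gas phase stands at 13.9 kcal/mol above the minimum at the reactant end of the path; C8-C1 is 2.57 Å long (bond order 0.07), C3-C1 is 1.58 Å long (0.88).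

Next we ask for the top of the path. Where is it? The computed answer is that the transition state comes at 55% of the stretch of the path in which the bonds change. As for its character, judged by how far the bond changes have come, the transition state is central. We also want to know whether the path has distinct episodes, and here along the path the bonds change in one stage. For each of the two bonds to C1 we can mark its own midpoint on the path: C3-C1 is half changed at 52% of the stretch of the path in which the bonds change, and C8-C1 is half changed at 57% of that stretch.

Now we walk on toward the product end and look at the same two contacts again, C1 to C8 and C1 to C3. There, 96% into the stretch of the path in which the bonds change, the electronic energy at B3LYP-D3(BJ)/def2-SVP in the gas phase stands at 14.5 kcal/mol above the minimum at the reactant end of the path; C8-C1 is 1.58 Å long (bond order 0.94), C3-C1 is 2.40 Å long (0.09).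

That leaves the height of the climb. The path itself has a barrier of 54.2 kcal/mol in electronic energy above the minimum at the reactant end of the path at B3LYP-D3(BJ)/def2-SVP in the gas phase. Energies recomputed on the same geometries yield a barrier of 57.9 kcal/mol in electronic energy above the minimum at the reactant end of the path at ωB97M-V/def2-TZVP//B3LYP-D3(BJ)/def2-SVP in the gas phase.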